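`[Rh+2:3]<-1<-2<-3<-4([O:5]C(C(C)(C)C)=[O:4])(<-[cH]5[cH]1[cH-]2[cH]4[cH]53)<-[n:1]1c(nc(nc1C(C)C)Nc1ccc(F)cc1)-c1[cH:6]cc(Cl)s1`

The organic partner is a triazine carrying a chlorinated thiophene ring, and it sits on Rh3 through the ring nitrogen N1. You asked what it costs rhodium to take the thiophene carbon C6. Here is the step: `[Rh+2:3]<-1<-2<-3<-4([O:5]C(C(C)(C)C)=[O:4])(<-[cH]5[cH]1[cH-]2[cH]4[cH]53)<-[n:1]1c(nc(nc1C(C)C)Nc1ccc(F)cc1)-c1[cH:6]cc(Cl)s1>>[Rh+2:3]<-1<-2<-3<-45(<-[cH-]6[cH]1[cH]4[cH]3[cH]62)(<-[n:1]1c(nc(nc1C(C)C)Nc1ccc(cc1)F)-c1[c:6]5cc(Cl)s1)<-[O:5]=C([OH:4])C(C)(C)C`. The step is a metalation of an aromatic carbon by rhodium, with the proton passed to a bound carboxylate. In the drawing Rh3-C6 and H6-O4 form while C6-H6 breaks. The neural network potential OrbMol v2 gave both geometries and energies. In the starting complex Rh3 bears cyclopentadienyl and pivalate, and the pivalate reaches the metal through O5 alone, leaving O4 unattached. The triazine also carries an isopropyl group beside N1 and, on its remaining carbon, a nitrogen-linked fluorophenyl group. At the start C6 is within reach of Rh3, a contact that is not drawn. This is one step of the cycle, from a complex taken as formed.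

The forecaster worked blind, with the drawing, the type of step and a note on the start, and no number. It read the start as a pre-organised, side-on complex, in which much of the cost of bringing the thiophene carbon to the metal and opening the carboxylate was already paid, and it looked for a modest barrier, with the proton shuttled from C6 to the free oxygen O4 through a ring-shaped arrangement. It reasoned that the cationic metal made H6 acidic, that the chlorine and the electron-poor triazine helped the thienyl carbon act as an anion-like ligand, and that the bare cyclopentadienyl, a weaker donor than a methylated ring, kept rhodium electrophilic and the pivalate less basic. It judged that the isopropyl beside N1 added crowding on both sides of the step and would change the barrier little. For the product it weighed a strong rhodium-carbon bond in a chelate against the poor trade of an anionic oxygen donor for the neutral carbonyl of pivalic acid in a gas-phase cation, and it took these to cancel almost entirely, leaving the step roughly thermoneutral and slightly downhill. At the saddle it pictured the rhodium-carbon bond almost formed and the proton roughly midway.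

Now the calculation, taking the energies first and the bonds after. OrbMol v2 was fitted to ωB97M-V/def2-TZVPD, and a small network trained at this level on like steps corrected its electronic energies. The whole is a singly charged cation, treated without a counterion. The scale is gas-phase electronic energy, from the first minimum. On that footing this step has a 6.8 kcal/mol barrier. One starting conformer stands behind the barrier. The barrier starts from the form with a free carboxylate arm, not from the chelate. For the barrier the forecast stood at 9.0 kcal/mol, 2.2 kcal/mol too high. The second minimum sits 14.7 kcal/mol below the first, which leaves an activation barrier of 21.5 kcal/mol for the way back. The forecast of -1.5 kcal/mol for the end minus the start proved 13.2 kcal/mol too high. The electronic energies hold no zero-point energy, and a hydrogen moves in this step, and that applies to every energy above.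

Turn now to the bonds around the metal, where the forecaster's saddle can be tested. Rh3-C6 runs from 2.47 Å in the reactant form to 2.21 Å at the saddle point and to 2.02 Å in the product form. On Rh3-C6 at the saddle point the forecaster named 2.19 Å, which is 0.02 Å too short. C6-H6 is 1.08 Å in the reactant form and 1.26 Å at the saddle, and H6-O4 is 1.39 Å at the saddle and 0.98 Å in the product form. On C6-H6 in the transition state the forecaster named 1.36 Å, which is 0.10 Å too long. The angle C6-H6-O4 measures 168° in the transition structure, and the angle O5-Rh3-C6 measures 100° at the transition state. The angle N1-Rh3-C6 is 78° at the saddle and 79° in the product form, the angle of the chelate ring that holds N1 and C6 on Rh3. Rh3-O5 passes from 2.02 Å in the reactant form to 2.06 Å at the saddle and to 2.13 Å in the product form, as O5 turns from a pivalate donor into the carbonyl oxygen of pivalic acid.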